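`O=[S:2]1(=O)[CH2:8][CH:1]=[CH:3][C@@H:6]1c1cccc(F)c1>>O=[S:2]=O.Fc1cccc(/[CH:6]=[CH:3]\[CH:1]=[CH2:8])c1`

`O=[S:2]1(=O)[CH2:8][CH:1]=[CH:3][C@H:6]1c1ncco1>>O=[S:2]=O.c1coc(/[CH:6]=[CH:3]\[CH:1]=[CH2:8])n1`

As drawn, from left to right, either reaction is a cheletropic loss of sulfur dioxide from a 3-sulfolene to a diene.

The single change between the two structures is the group on C6: the 3-fluorophenyl member carries a benzene ring with fluorine meta to C6, and the oxazol-2-yl member carries a five-membered oxazole ring, bound through the carbon that stands between its nitrogen and its oxygen. Apart from that group, the reactants share one skeleton. Each is a five-membered ring of S2, C8, C1, C3 and C6, with two oxygen atoms doubly bonded to S2, a methylene at C8 and a double bond between C1 and C3. C6 is a stereocentre in each reactant. In both reactions, C8-S2 and C6-S2 break, and no sigma bond forms to a new partner. C8-C1 rises to a double bond, C3-C6 rises to a double bond, and C1-C3 drops to a single bond. The changed group is bonded directly to C6, an atom of a breaking bond; C8, the other such carbon, bears hydrogens alone. The products are sulfur dioxide, which holds S2 with its two oxygens, and an open diene with the chain C8, C1, C3, C6, its group at C6 and drawn cis to C1 across C3-C6.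

Gaps of 1.0 kcal/mol or less are left uncalled; a barrier means, for both members, the height above the reactant at its lowest located minimum; no structure is optimised anew for either level: the geometries are those of B3LYP-D3(BJ)/def2-SVP; all barriers here are electronic energies in the gas phase. For the 3-fluorophenyl member the barrier at B3LYP-D3(BJ)/def2-SVP is 19.2 kcal/mol, for the oxazol-2-yl member it is 16.5 kcal/mol, a gap of 2.7 kcal/mol with the oxazol-2-yl member as the lower. At B3LYP-D3(BJ)/def2-TZVP the barrier is 24.4 kcal/mol for the 3-fluorophenyl member and 21.5 kcal/mol for the oxazol-2-yl member: the two lie 2.9 kcal/mol apart, and the oxazol-2-yl member has the lower barrier. Between B3LYP-D3(BJ)/def2-SVP and B3LYP-D3(BJ)/def2-TZVP the two barriers move by +5.2 kcal/mol (the 3-fluorophenyl member) and +5.0 kcal/mol (the oxazol-2-yl member); the gap between the two, counted as the oxazol-2-yl member's barrier less the 3-fluorophenyl member's, changes from -2.7 kcal/mol to -2.9 kcal/mol, by 0.2 kcal/mol. Over 397 counted pairs, made of 293 reactions of this class, barriers move by 5.1 kcal/mol in the median, gaps by 0.5 kcal/mol, each taken without its sign; in eight of ten pairs the gap moves by 1.2 kcal/mol at most; 225 of the pairs have a gap that is called at B3LYP-D3(BJ)/def2-SVP: at B3LYP-D3(BJ)/def2-TZVP the order is kept in 183 of these, turned round in none and too close to call in 42; this pair is among those counted. When a further pair of the class is taken up, carry the gap over from B3LYP-D3(BJ)/def2-SVP to B3LYP-D3(BJ)/def2-TZVP unchanged and allow 1.2 kcal/mol, which covers eight cases of ten; the barriers themselves move at least twice as far: 5.1 kcal/mol in the median against 0.5 kcal/mol; these numbers leave aside how near either level comes to the truth. Worked on this pair: a move of 0.2 kcal/mol, within the allowance of 1.2 kcal/mol; and the order stands: the lower barrier is the oxazol-2-yl member's at B3LYP-D3(BJ)/def2-SVP and at B3LYP-D3(BJ)/def2-TZVP.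

How often such an estimate holds was counted on some computed cases of the class; for further cases it may hold less often.

On the same geometries the more reliable ωB97M-V/def2-TZVP gives barriers of 34.7 kcal/mol for the 3-fluorophenyl member and 32.5 kcal/mol for the oxazol-2-yl member.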